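Acetyl groups stand directly on a reacting atom in both starting molecules of `CC(=O)[N-:1][N+:8](C)=[CH2:7].CC(=O)[C:9](C)=[CH2:4]>>CC(=O)[N:1]1[N:8](C)[CH2:7][C@@:9](C)(C(C)=O)[CH2:4]1`. The step drawn here, read from left to right, is a 1,3-dipolar cycloaddition of an azomethine imine to an alkene. The azomethine imine `CC(=O)[N-:1][N+:8](C)=[CH2:7]` presents a chain of three atoms, N1, N8 and C7. N1 carries the formal negative charge and an acetyl group, whose carbonyl carbon is bonded directly to it. N8 carries the formal positive charge and a methyl group, and a double bond joins it to C7, a methylene end with two hydrogens. The alkene `CC(=O)[C:9](C)=[CH2:4]` has its double bond between C9 and C4. Both substituents of that double bond stand on C9: a methyl group and an acetyl group, whose carbonyl carbon is bonded directly to C9. C4 is a methylene end with two hydrogens. Two bonds form in this step, and they link the ends of the three-atom chain to the alkene carbons: C7-C9 joins the methylene end of the chain to the substituted alkene carbon, and N1-C4 joins the acetyl-bearing nitrogen to the methylene end of the alkene. C7-N8 drops to a single bond, and C9-C4 drops to a single bond. The bond between the two nitrogens stays in place, and the acetyl and methyl groups stay on the atoms that carry them. The transition state of this step is endo, and in it the carbonyl group on C9 lies s-cis to the reacting C9-C4 double bond. The product `CC(=O)[N:1]1[N:8](C)[CH2:7][C@@:9](C)(C(C)=O)[CH2:4]1` contains a new five-membered ring of N1, N8, C7, C9 and C4; both nitrogens are formally neutral, and C9 is now a quaternary stereocentre. Geometries from B3LYP-D3(BJ)/def2-SVP; on them electronic energies in the gas phase, barriers from the complex of the two partners. From the separated molecules this step's barrier at B3LYP-D3(BJ)/def2-SVP reads 1.0 kcal/mol; they first bind to a complex 3.2 kcal/mol below them, and from that complex the barriers here are counted. One caution: in a basis of this size each partner borrows the other's basis functions once the two are close, which lowers the complex and the transition state by a few kcal/mol against the separated molecules (basis-set superposition). +2.8 kcal/mol: by so much this step's barrier moves from B3LYP-D3(BJ)/def2-SVP, 4.2 kcal/mol, to ωB97M-V/def2-TZVP, 7.0 kcal/mol. The 133 steps of its class computed alike show +3.7 kcal/mol in the median for that change, eight of ten between +2.5 kcal/mol and +4.4 kcal/mol: this step lies inside that span. In eight of ten or more of these steps the class's median, added to the barrier at B3LYP-D3(BJ)/def2-SVP, gave the barrier at ωB97M-V/def2-TZVP to within 1.2 kcal/mol: on a next step of the class computed alike allow for that much. For this step the sum is 7.9 kcal/mol and the barrier at ωB97M-V/def2-TZVP 7.0 kcal/mol: 0.9 kcal/mol apart, within the allowance; without the median added the miss is 2.8 kcal/mol; this step is one of the 133 steps counted.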